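Let us put the step on the board and read it slowly: `C1CCC(/[CH:2]=[CH:4]/[CH2:8][N:5]=[N+:9]=[N-:7])C1>>C1CCC([C@@H:2]([N:7]=[N+:9]=[N-:5])[CH:4]=[CH2:8])C1`. The molecule carries a five-membered carbon ring. That ring hangs on C2, one end of the carbon-carbon double bond between C2 and C4. C4 bears only a hydrogen besides its two carbon neighbours. C8 is a methylene group, and it holds the azide through N5, while N9 sits in the middle of the azide and N7 stands at its free end. On the right-hand side the azide hangs on C2 through N7, the ring has stayed on C2, and C8 has become the methylene end of a vinyl group.

The step drawn here, read from left to right, is a [3,3]-sigmatropic shift of an allylic azide (Winstein rearrangement).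

Reading the two drawings against each other, N7-C2 forms and N5-C8 breaks. C8-C4 rises to a double bond, and C4-C2 drops to a single bond. What lengths do the forming and the breaking bond have at the saddle point? The optimised structure has 2.13 Å for N7-C2 and 2.13 Å for N5-C8 at the transition state. We also ask what kind of path leads there, and the path has a single stage.

Now we turn to bond orders: bond orders are Wiberg bond orders in the IAO basis and charges are IAO charges, at B3LYP-D3(BJ)/def2-SVP. How far has each of the two bonds come at the transition state? At the transition state, N7-C2 is less advanced than N5-C8. In numbers, N7-C2 stands at 36% of its change in bond order at the transition state, and N5-C8 stands at 64% of its change in bond order. Where, then, does this structure lie between the two ends? On average the two forming and breaking bonds stand at 50% of their change in bond order, and the transition state is central.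

What do the carbon chain and the azide look like at this point? In the chain we find C8-C4 with a bond order of 1.50 at the transition state and C4-C2 with a bond order of 1.42. Within the azide the calculation has N7-N9 with a bond order of 1.90 and N9-N5 with a bond order of 1.91.

And the charges on the atoms of the new bond? For the nitrogen we compare a charge of -0.20 e on N7 at the reactant end of the path with a charge of -0.32 e on N7 at the transition state. For the carbon we compare a charge of -0.11 e on C2 at the reactant end of the path with a charge of -0.01 e on C2 at the transition state.

That leaves the energy, and we fix our terms: the level is PBE0-D3(BJ)/def2-SVP//B3LYP-D3(BJ)/def2-SVP in the gas phase and the energies are given in electronic energy, unless something else is named; a barrier is counted from the minimum at the reactant end of the path. How high is the climb? The calculation arrives at a barrier in electronic energy above the minimum at the reactant end of the path at PBE0-D3(BJ)/def2-SVP//B3LYP-D3(BJ)/def2-SVP in the gas phase that comes to 26.9 kcal/mol. And where does the step end? The two minima are separated by a 0.4 kcal/mol reaction energy in electronic energy between the minima at the two ends of the path at PBE0-D3(BJ)/def2-SVP//B3LYP-D3(BJ)/def2-SVP in the gas phase.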